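In `C[C:5](/[CH:9]=[N:6]/c1ccc([N+](=O)[O-])cc1)=[N+:4]=[N-:8]>>C[c:5]1[cH:9][n:6](-c2ccc([N+](=O)[O-])cc2)[n:8][n:4]1` the bond to be made is N6-N8, and none has to be broken outright. The step drawn here, read from left to right, is a ring closure of an alpha-diazoimine to a 1,2,3-triazole. On the left stands one open-chain molecule with two unsaturated units on neighbouring carbons, C5 and C9. C5 belongs to a diazo group: it is doubly bonded to N4, and N4 is doubly bonded to the terminal N8, with a formal positive charge on N4 and a formal negative charge on N8. C9 belongs to an imine, with its double bond to N6. C5 also carries a methyl group, C9 a hydrogen and N6 a para-nitrophenyl group, while the terminal N8 carries no substituent. On the right stands one molecule again, built on a five-membered ring of two carbons and three nitrogens in an unbroken row. The new N6-N8 bond ties the imine nitrogen to the terminal nitrogen of the diazo group, and this closes that ring. The two sides are isomers: no atom enters or leaves. In the Kekulé form of the ring, C9-C5 rises to a double bond, and N6-C9 and C5-N4 each drop to a single bond. The formal charges on N4 and N8 are gone on the product side. The two reaction energies told here are taken between the minima at the two ends of the path, as the product side's energy less the reactant side's; in this class one molecule becomes another; a single level serves throughout, B3LYP-D3(BJ)/def2-SVP in the gas phase, for geometries and harmonic frequencies too; free energies are for ideal gases at 298.15 K, each species at 1 atm. This step's reaction energy is -18.7 kcal/mol in electronic energy and -15.6 kcal/mol in free energy: a correction of +3.1 kcal/mol. The entropy term alone comes to +1.9 kcal/mol: as many molecules leave as entered, and what changes is mostly vibration; the rest of the correction, +1.2 kcal/mol, is zero-point energy and thermal enthalpy. Over all 550 computed steps in which one molecule becomes another, whatever their class, none larger than 23 non-hydrogen atoms, the middle one of the corrections is +0.7 kcal/mol; four in five stay between -1.8 kcal/mol and +3.6 kcal/mol; without a class to go by, the estimate is the electronic reaction energy plus 0.7 kcal/mol, give or take 2.9 kcal/mol. Among 38 counted steps of this class the median correction is +3.4 kcal/mol; +2.9 kcal/mol to +3.9 kcal/mol holds four in five; this step's own correction lies inside that range. The class's rule gives a further step's reaction energy in free energy as its electronic reaction energy plus 3.4 kcal/mol, give or take 0.5 kcal/mol (how far that range reaches from its median); it is the correction's spread that the margin measures: how accurate the reaction energy is at this level is another matter. On this step the coarser rule gives -18.0 kcal/mol against -15.6 kcal/mol computed: 2.4 kcal/mol apart, inside the coarser rule's margin of 2.9 kcal/mol. With the class known, -18.7 kcal/mol plus 3.4 kcal/mol comes to -15.3 kcal/mol, which leaves 0.3 kcal/mol to the computed -15.6 kcal/mol, inside the class's margin of 0.5 kcal/mol; here the class's rule comes nearer.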